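`[C@@H]1(C(=O)C(N(C1)c1ccccc1)=O)[C:6](=[O:1])[NH:2][c:5]1c(C(F)(F)F)ccc[cH:3]1`

What stays put on both sides of this step: the five-membered ring with its ketone, its ring amide carbonyl and the phenyl group on its ring nitrogen, plus the aryl ring on N2 with its ortho trifluoromethyl group.

`[C@@H]1(C(=O)C(N(C1)c1ccccc1)=O)[C:6](=[O:1])[NH:2][c:5]1c(C(F)(F)F)ccc[cH:3]1`

The moving part is C6-N2, joining the side-chain carbonyl carbon to the nitrogen that carries H2 and C5. No bond forms or breaks: this is a rotation about the bond from carbon to nitrogen in an N-aryl amide. In the starting form C5 stands on the side of O1, and in the final form H2 does. OrbMol v2 (a neural network potential) supplied the energies and coordinates.

The forecaster had the drawing, the kind of step and a note on the starting form, and no number. It read C6-N2 as a partial double bond, whose turning broke the overlap of the nitrogen lone pair with the carbonyl, and it took the start as the usual trans secondary amide and the end as the less favoured cis form. The aryl ring competed for that lone pair and its electron-poor character made N2 a weaker donor, both pulling the barrier down, though the ortho trifluoromethyl group twisted the ring out of the amide plane and left the competition mixed. On the acyl side, the ring carbon next to a ketone made C6 more demanding of donation, which pushed the barrier up a little. It also gave the start a contact from H2 to the ring ketone oxygen, perhaps to the fluorines too, lost on rotation, while the ortho group added little at the saddle, where the nitrogen could pyramidalise and the ring move aside. It settled on a barrier a little above that of a simple anilide, with a decoupled lone pair at the saddle and an axis stretched towards a single bond between a carbonyl carbon and an amine nitrogen.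

Barriers start from the starting minimum, in gas-phase electronic energy.

The step costs a climb of 13.9 kcal/mol to the saddle point.

A single initial conformer stands behind the barrier.

For the barrier the forecast was 18.0 kcal/mol, 4.1 kcal/mol too high. The end lies at 0.0 kcal/mol against the start, which counts as level. OrbMol v2 imitates ωB97M-V in def2-TZVPD.

At the top of the barrier C5 and H2 straddle the carbonyl plane and lean away from O1. The torsion O1-C6-N2-H2 reads 121° at the top of the barrier, against about 175° in the starting form and about 5° in the final form. In the starting form the dihedral angle O1-C6-N2-C5 is about 5°, at the top of the barrier -101°, in the final form about -175°. In the starting form the total of the bond angles around N2 is 359°, at the top of the barrier about 345°, in the final form 360°. Only one of the two paths over the top was followed.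

C6-O1 is 1.21 Å in the starting form, 1.19 Å at the top of the barrier and 1.21 Å in the final form. C6-N2 is 1.37 Å in the starting form, 1.44 Å at the top of the barrier and 1.37 Å in the final form. The guess of 1.44 Å for the axis at the transition state met the computed value. The group joined through N2-C5 turns as well. The departure from flat about N2-C5 runs from about 35° through about 30° at the top of the barrier to about 65°.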